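`C=C1CC[C:2](=[O:1])[C@@]2(C)CC[C@H](C(C)(C)O)C[C@H]12.[RuH:5]<-1<-2<-3<-4<-5<-6([N](S(=O)(=O)C)CC[NH2:6]6)<-[c]6([cH]1[c]2(C)[cH]3[c]4(C)[cH]56)C`

Our organic partner is a ketone, its carbonyl O1-C2 set in one of two fused six-membered rings, beside the ring-fusion carbon that bears a methyl group. That ring also carries an exocyclic methylene, and the other ring carries a tertiary alcohol group. Here is the step: `C=C1CC[C:2](=[O:1])[C@@]2(C)CC[C@H](C(C)(C)O)C[C@H]12.[RuH:5]<-1<-2<-3<-4<-5<-6([N](S(=O)(=O)C)CC[NH2:6]6)<-[c]6([cH]1[c]2(C)[cH]3[c]4(C)[cH]56)C>>C=C1CC[C@@H:2]([OH:1])[C@@]2(C)CC[C@H](C(C)(C)O)C[C@H]12.[Ru:5]<-1<-2<-3<-4<-56([NH:6]CC[N]6S(C)(=O)=O)<-[c]6([cH]1[c]2([cH]5[c]4([cH]36)C)C)C`.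

The drawing shows a transfer of two hydrogens, one from ruthenium and one from nitrogen, to a carbonyl group. In the drawing C2-H5 and O1-H6 form while Ru5-H5 and N6-H6 break. The organic product is a diol, with a secondary alcohol at C2 and the tertiary alcohol group and the methylene as they were. OrbMol v2 (a neural network potential) yielded both geometries and energies.

Now look at the metal. The ligands on Ru5 at the start include mesitylene and a mesylated ethylenediamine. Both nitrogens of the diamine are bonded to Ru5; the sulfonyl group sits on one, and the other, N6, carries H6. The arene ring holds the metal side-on. This is one step of the cycle, from a complex treated as formed.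

The drawing leaves some questions open. Do the two partners lie apart at either end of the step? Does H5 reach C2 ahead of H6 reaching O1? Does the path stop anywhere on the way?

At the start and at the end the two molecules lie together as one complex. No bond lengths are given for the start and the end, as too few were checked. The hydride still bridges metal and carbon at the transition state, nearer to carbon, while the proton is on the move. C2-H5 is 1.23 Å at the saddle point, and at the saddle point Ru5-H5 measures 1.91 Å. N6-H6 measures 1.14 Å in the transition state, and O1-H6 measures 1.38 Å in the transition state. O1-C2 is 1.33 Å at the transition state. At the saddle point Ru5-N6 reads 2.09 Å. The angle Ru5-H5-C2 is 149° at the saddle, and the angle N6-H6-O1 measures 167° at the transition state. The path runs through to the alcohol, and it is less sure that no ion pair, with the hydride alone moved, lies on the way behind a saddle point of its own.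

Last come the energies. OrbMol v2 approximates ωB97M-V/def2-TZVPD, and a small network taught at that level on like steps corrected the electronic energies. Electronic energies contain no zero-point energy, while a hydrogen moves in this step. The scale is gas-phase electronic energy, from the starting minimum. The forward step crosses a barrier that comes to 16.6 kcal/mol. The start is one located arrangement of the partners, in one conformer, which need not be the lowest. The second minimum sits 4.3 kcal/mol above the first. The alcohol complex has to cross 12.3 kcal/mol for the reverse step.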